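Student: Which bonds have to change in `COC(=O)CC[CH2:2][N+:4]#[C-:6]>>COC(=O)CC[CH2:2][C:6]#[N:4]`, and how high is the barrier for that change?

Tutor: C2-N4 has to break and C2-C6 has to form, and those are the two bonds that change. Let us see where they stand by reading the left side of the drawing from the ester end. A methyl group is joined to an oxygen, that oxygen is joined to the carbonyl carbon of the ester group, and from the carbonyl carbon a chain of three methylene carbons runs outward. The third methylene carbon is C2. It carries the reacting group, and it is bonded to N4. A triple bond joins N4 to C6, and C6 is the terminal atom, bonded to nothing else. N4 bears a formal positive charge and C6 a formal negative charge, so the left side shows an isocyano group on the chain.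

Now the right side. C2 is bonded to C6, a triple bond still joins C6 and N4, and N4 is the terminal atom. Neither atom bears a formal charge there, so the right side shows a cyano group. Count the atoms on both sides and they are the same: one molecule goes in, one molecule comes out, and the two are isomers. C2 has traded N4 for C6 as its neighbour. The triple bond between those two atoms is drawn on both sides. The ester group, the methyl group and the other two methylene carbons keep every bond they have, and C2 keeps its two hydrogens. No second molecule takes part in the drawing. All the change therefore sits at three atoms: C2, N4 and C6. The question that remains for the calculation is how high the saddle point stands between these two ends of the path.

Energies are electronic, at B3LYP-D3(BJ)/def2-SVP; the barrier is counted from the minimum at the reactant end of the path; each number in a solvent rests on single points at the gas-phase geometries and is set against the gas phase; 0.5 kcal/mol or less counts as about the same. The step has a barrier of 43.0 kcal/mol in the gas phase. For acetonitrile, the conductor-like model raises the barrier by 0.6 kcal/mol; SMD leaves it unchanged to the tenth of a kcal/mol: the second counts as about the same as in the gas phase. For toluene, the conductor-like model raises the barrier by 0.3 kcal/mol; SMD lowers it by 0.1 kcal/mol: both count as about the same as in the gas phase. In the conductor-like model the barrier comes out about the same in acetonitrile and in toluene: 0.3 kcal/mol apart. The charges are IAO charges. The labelled atoms are C2, the methylene carbon at the end of the chain, N4, the nitrogen of the reacting group, and C6, its carbon; C2-N4 breaks and C2-C6 forms. Signs aside, the labelled atoms bear about as much charge at the transition state as at the reactant end of the path: within 0.10 e. Of every 100 of the 8,461 steps computed alike whose labelled atoms bear about as much charge, signs aside, at the transition state, within 0.10 e, acetonitrile in the conductor-like model lowers the barrier in 54, leaves it about the same in 33 and raises it in 13: this step is one of the 13 with the higher barrier; in SMD acetonitrile leaves this step's barrier about the same.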